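The alcohol `NOC[OH:8]` carries its reacting hydroxyl group, O8 with H8, on a methylene carbon whose other substituent is an aminooxy group. The partner `[N:4]#[N:1]` is bare: N4 and N1 are joined by a triple bond and bear nothing else. In the product `[H]/[N:1]=[N:4]\[O:8]CON` the oxygen is attached to one nitrogen and the hydrogen to the other. As drawn, O8-N4 forms, N1-H8 forms, and O8-H8 breaks, while the link between the two nitrogen atoms is drawn triple on one side and double on the other. The reacting atoms O8, N4, N1 and H8 close a ring of four atoms at the transition state.

What would one expect from these structures alone? The forecaster reasoned that the triple bond of the bare partner offers a neutral alcohol neither an electrophilic nor a nucleophilic site. It thought that the neighbouring aminooxy oxygen would weaken the donor ability of the lone pair on O8 and would lend nothing to the new double bond. The forecaster judged the product to lie high above the starting pair, so the transition state should be late. It expected the cost of opening a pi bond and the small ring with its travelling hydrogen to push the barrier to a very high value. On the sequence, the forecaster pictured the lone pair of O8 engaging N4 first, and it expected H8 to leave for N1 only afterwards. The path would then run in two stages through one saddle point.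

Two conventions are needed for following the path. For the energies, what follows is electronic energy at B3LYP-D3(BJ)/def2-SVP in the gas phase wherever nothing else is named, with each barrier counted from the complex of the two partners. For the bonds, bond orders are Wiberg bond orders in the IAO basis.

The place to look near the reactant end is the hydrogen H8 between its two possible partners, and the gap between oxygen and nitrogen: at 24% of the stretch of the path in which the bonds change the electronic energy at B3LYP-D3(BJ)/def2-SVP in the gas phase is 64.7 kcal/mol above the complex of the two partners, with N1-H8 at 1.44 Å (bond order 0.23), O8-N4 at 1.95 Å (0.25), O8-H8 at 1.18 Å (0.64).

Where does the top of the profile lie? According to the calculation, the transition state lies at 40% of the stretch of the path in which the bonds change. The height found there is a barrier of 85.5 kcal/mol in electronic energy above the complex of the two partners at B3LYP-D3(BJ)/def2-SVP in the gas phase. A single-point energy on the same geometries yields a barrier of 95.7 kcal/mol in electronic energy above the complex of the two partners at ωB97M-V/def2-TZVP//B3LYP-D3(BJ)/def2-SVP in the gas phase. On the height, the blind forecast of 78.0 kcal/mol for the barrier in electronic energy above the complex of the two partners at B3LYP-D3(BJ)/def2-SVP in the gas phase came out 7.5 kcal/mol too low. The blind forecast that the transition state would be late holds: judged by how far the bond changes have come, the transition state is late.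

Beyond the saddle point the heavy-atom contact O8-N4 is what remains to be watched, along with the distance of H8 from the oxygen it came from: at 76% of the stretch of the path in which the bonds change the electronic energy at B3LYP-D3(BJ)/def2-SVP in the gas phase is 76.9 kcal/mol above the complex of the two partners, with N1-H8 at 1.04 Å (bond order 0.82), O8-N4 at 1.69 Å (0.75), O8-H8 at 2.00 Å (0.07).

Do the bonds change one after the other? The midpoints of the three changes can be set side by side: O8-H8 is half changed at 31% of the stretch of the path in which the bonds change, N1-H8 is half changed at 32% of that stretch, and O8-N4 is half changed at 38% of that stretch. As to the shape of the path, the blind forecast that the path would run in two stages does not hold: along the path the bonds change in one stage. Regarding the sequence of the two bonds at oxygen, the forecast that O8-N4 would change before O8-H8 along the path has the numbers leaning against it: they put O8-H8 ahead, though not by enough on every measure for a firm call.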